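Exam question: how high is the barrier of the step `C/[CH:4]=[CH:5]/[CH:6]=[CH:8]/COC/[CH:2]=[CH:1]/C(F)(F)F>>C[C@@H:4]1[CH:5]=[CH:6][C@@H:8]2COC[C@@H:2]2[C@H:1]1C(F)(F)F`, and on what does the quoted number depend?

A methyl group sits on C4, one end of the diene unit C4, C5, C6, C8, and a trifluoromethyl group sits on C1, one end of the double bond C1-C2. A tether of a methylene, an ether oxygen and a second methylene links C8 to C2. Two bonds form, C4-C1 and C8-C2. C5-C6 rises to a double bond, while C4-C5, C6-C8 and C1-C2 each drop to a single bond. The product is a six-membered carbon ring fused to a five-membered ring that holds the oxygen, and the ring fusion at the saddle point is cis. The step drawn here, read from left to right, is an intramolecular Diels-Alder reaction.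

The forecaster reasoned that the trifluoromethyl group should withdraw electron density from C1-C2 and make it a good partner for the methyl-bearing diene. It reasoned that this should bring the barrier down somewhat. It expected the short ether tether to force a pinched approach. The forecaster thought that the reactant would have to leave its extended lowest minimum for a compact form, at a cost counted into the barrier. In the forecaster's view the barrier would come from the balance of that activation against the tether and the folding cost. For the reaction energy, one would expect a strongly downhill step from two pi bonds becoming two sigma bonds. The forecaster expected the new five-membered ring and the neighbouring groups on C4 and C1 to trim that release slightly.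

The level is ωB97M-V/def2-TZVP//B3LYP-D3(BJ)/def2-SVP in the gas phase and the energies are given in electronic energy, unless something else is named; a barrier is counted from the reactant at its lowest located minimum. How high is the saddle point on this count? The calculation gives a barrier in electronic energy above the reactant at its lowest located minimum at ωB97M-V/def2-TZVP//B3LYP-D3(BJ)/def2-SVP in the gas phase that comes to 27.0 kcal/mol. The blind forecast of 23.0 kcal/mol for the barrier in electronic energy above the reactant at its lowest located minimum at ωB97M-V/def2-TZVP//B3LYP-D3(BJ)/def2-SVP in the gas phase was 4.0 kcal/mol too low.

From where is the barrier counted? The minimum at the reactant end of the path is a starting point of its own, and from it the calculation yields a barrier in electronic energy above the minimum at the reactant end of the path at ωB97M-V/def2-TZVP//B3LYP-D3(BJ)/def2-SVP in the gas phase that comes to 23.9 kcal/mol.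

The same geometries can then be taken to other levels of theory. Side by side, the barrier in electronic energy above the reactant at its lowest located minimum in the gas phase, always with the saddle point and the minima on both sides as optimised at B3LYP-D3(BJ)/def2-SVP, comes to 21.6 kcal/mol at B3LYP-D3(BJ)/def2-SVP, 25.0 kcal/mol at M06-2X/6-311+G(d,p), 27.1 kcal/mol at M06-2X/def2-TZVP, 28.8 kcal/mol at ωB97X-D/def2-TZVP and 27.0 kcal/mol at ωB97M-V/def2-TZVP. Each of these can also be read as a shift. Set against B3LYP-D3(BJ)/def2-SVP, M06-2X/6-311+G(d,p)//B3LYP-D3(BJ)/def2-SVP raises the barrier, counted from the reactant at its lowest located minimum, by 3.4 kcal/mol, both in electronic energy in the gas phase. In the same way, set against B3LYP-D3(BJ)/def2-SVP, M06-2X/def2-TZVP//B3LYP-D3(BJ)/def2-SVP raises the barrier, counted from the reactant at its lowest located minimum, by 5.5 kcal/mol, both in electronic energy in the gas phase. Likewise, set against B3LYP-D3(BJ)/def2-SVP, ωB97X-D/def2-TZVP//B3LYP-D3(BJ)/def2-SVP raises the barrier, counted from the reactant at its lowest located minimum, by 7.2 kcal/mol, both in electronic energy in the gas phase.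

Where does the step lead? The path closes with a -40.9 kcal/mol reaction energy in electronic energy between the minima at the two ends of the path at ωB97M-V/def2-TZVP//B3LYP-D3(BJ)/def2-SVP in the gas phase. The same path also carries a -36.5 kcal/mol reaction energy in electronic energy between the minima at the two ends of the path at B3LYP-D3(BJ)/def2-SVP in the gas phase. The step has a -37.8 kcal/mol reaction energy in electronic energy between the separate, relaxed molecules of the two sides at ωB97M-V/def2-TZVP//B3LYP-D3(BJ)/def2-SVP in the gas phase. The blind forecast of -34.0 kcal/mol for the reaction energy in electronic energy between the separate, relaxed molecules of the two sides at ωB97M-V/def2-TZVP//B3LYP-D3(BJ)/def2-SVP in the gas phase was 3.8 kcal/mol too high.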